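`CC(C)C[C:9]([C:5](C)=[O:10])=[C:6]=[O:7].C[C:4]#[CH:8]>>CC(C)C[c:9]1[c:5](C)[o:10][c:4](C)[cH:8][c:6]1=[O:7]`

`COC[C:9](=[C:6]=[O:7])[C:5](C)=[O:10].C[C:4]#[CH:8]>>COC[c:9]1[c:6](=[O:7])[cH:8][c:4](C)[o:10][c:5]1C`

Each of the two reactions drawn here, read from left to right, is a [4+2] cycloaddition of an alpha-oxoketene with an alkyne to a 4H-pyran-4-one.

Both reactions share one partner, an alkyne of three carbons with a methyl group on C4 and a hydrogen on C8. The other molecule has the same reacting frame in the isobutyl member and the methoxymethyl member: a ketene unit running from C9 through C6 to O7, with C9 also bearing an acetyl group whose carbonyl consists of C5 and O10. In both, O10-C4 forms and C6-C8 forms, and no connection between atoms breaks. C5-C9 rises to a double bond, O10-C5 drops to a single bond and C9-C6 drops to a single bond, while C4-C8, a triple bond in the alkyne, is a double bond in the product. The one group that is changed stands on C9: the isobutyl member carries an isobutyl group there, the methoxymethyl member a methoxymethyl group. C9 is an end of neither new bond; it stands next to C6, an end of C6-C8, and next to C5, whose oxygen O10 is an end of O10-C4. Each product holds a six-membered ring with one oxygen atom in it. On that ring, C6 bears O7 as a ketone oxygen, C5 and C4 each bear a methyl group, C8 bears a hydrogen, and C9 bears the changed group.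

The geometries come from B3LYP-D3(BJ)/def2-SVP for both kinds of energy, the harmonic frequencies from the same level; the level B3LYP-D3(BJ)/def2-SVP and the gas phase apply to every barrier here; at 1.0 kcal/mol or less a gap counts as too close to call; for either member a barrier is the height above the separated molecules; a zero-point-corrected energy holds the electronic energy and the zero-point energy of the harmonic vibrations.

In electronic energy the calculation gives 15.9 kcal/mol for the isobutyl member and 13.4 kcal/mol for the methoxymethyl member, a gap of 2.5 kcal/mol with the methoxymethyl member as the lower.

The barriers in the zero-point-corrected energy are 16.8 kcal/mol for the isobutyl member and 14.4 kcal/mol for the methoxymethyl member; the gap is 2.4 kcal/mol, and the lower barrier is the methoxymethyl member's.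

From electronic energy to the zero-point-corrected energy the isobutyl member's barrier moves by +0.9 kcal/mol and the methoxymethyl member's by +1.0 kcal/mol; with its sign, as the methoxymethyl member's barrier less the isobutyl member's, the gap reads -2.5 kcal/mol and then -2.4 kcal/mol: a move of 0.1 kcal/mol.

For the 299 pairs counted in this class, which 216 reactions make up, the sizes of the moves have these medians: 1.0 kcal/mol for a barrier, 0.1 kcal/mol for a gap; for eight of ten gaps the move is 0.2 kcal/mol or less; of the 196 pairs whose gap is called in electronic energy, the order in the zero-point-corrected energy is the same in 194, the reverse in none and too close to call in 2; this pair is one of those counted.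

When a further pair of the class is taken up, the gap in electronic energy carries over to the zero-point-corrected energy as it is, within 0.2 kcal/mol in eight cases of ten; a barrier by itself moves by 1.0 kcal/mol in the median, at least twice as far as a gap (0.1 kcal/mol); how true the harmonic treatment is lies outside these numbers.

With 0.1 kcal/mol, the move of this pair's gap lies within the allowance of 0.2 kcal/mol; the order of the two holds, with the methoxymethyl member the lower in electronic energy as in the zero-point-corrected energy.

How often such an estimate holds was counted on some computed cases of the class; for further cases it may hold less often.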